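`CC(=O)/[CH:1]=[N+:3](/C)[O-:2].CN(C)C(=O)[C:5]#[CH:4]`

Nitrone step, notes to self. Start with the drawing. C1 carries an acetyl group and one hydrogen, and it is double-bonded to N3. N3 carries a methyl group and O2, with a formal plus on N3 and a formal minus on O2. On the other partner, C5 carries the dimethylamide group and is triple-bonded to C4, which carries one hydrogen.

The reaction as drawn: `CC(=O)/[CH:1]=[N+:3](/C)[O-:2].CN(C)C(=O)[C:5]#[CH:4]>>CC(=O)[C@@H:1]1[N:3](C)[O:2][C:5](C(=O)N(C)C)=[CH:4]1`

As drawn, from left to right, this step is a 1,3-dipolar cycloaddition of a nitrone to an alkyne.

Two bonds form, C1-C4 and O2-C5. C1-N3 drops to a single bond and C4-C5 drops to a double bond. C1, N3, O2, C5 and C4 make up a ring of five atoms in the product.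

How high is the climb? The forecaster reasoned that the acetyl group on C1 would withdraw electron density from the dipole. It reasoned that the dimethylamide group on C5 would leave the alkyne electron-poor as well. The forecaster judged the two partners a mismatched pair, and it expected a weak stabilising orbital interaction in the transition state. It expected the barrier to be raised by that mismatch.

And the energy of the whole step? The forecaster reasoned that trading the triple bond and the nitrone pi system for two new sigma bonds would release energy. It expected the weak nitrogen-oxygen bond in the ring to take some of that back. The lost conjugation between the acetyl group and C1 should cost something too. The forecaster thought the conjugation of the amide with the new C4-C5 double bond should recover part of it.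

Now the climb itself. Convention from here on: energies are given in electronic energy at ωB97M-V/def2-TZVP//B3LYP-D3(BJ)/def2-SVP in the gas phase and a barrier is counted from the separated molecules, unless something else is named. For the saddle point the calculation gives a barrier that comes to 9.0 kcal/mol in electronic energy above the separated molecules at ωB97M-V/def2-TZVP//B3LYP-D3(BJ)/def2-SVP in the gas phase.

The blind forecast of 17.0 kcal/mol for the barrier in electronic energy above the separated molecules at ωB97M-V/def2-TZVP//B3LYP-D3(BJ)/def2-SVP in the gas phase lies 8.0 kcal/mol over the calculated value.

Other levels on the same structures come next: keeping the structures of the saddle point and of the minima on both sides as B3LYP-D3(BJ)/def2-SVP gave them, the barrier in electronic energy above the separated molecules in the gas phase is 4.8 kcal/mol at B3LYP-D3(BJ)/def2-SVP, 9.5 kcal/mol at B3LYP-D3(BJ)/def2-TZVP, 3.1 kcal/mol at PBE0-D3(BJ)/def2-SVP, 7.1 kcal/mol at PBE0-D3(BJ)/def2-TZVP and 9.0 kcal/mol at ωB97M-V/def2-TZVP.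

Three shifts go in these notes. Set against B3LYP-D3(BJ)/def2-SVP, B3LYP-D3(BJ)/def2-TZVP//B3LYP-D3(BJ)/def2-SVP raises the barrier, counted from the separated molecules, by 4.7 kcal/mol; both barriers are in electronic energy in the gas phase. Next, set against B3LYP-D3(BJ)/def2-SVP, PBE0-D3(BJ)/def2-SVP//B3LYP-D3(BJ)/def2-SVP lowers the barrier, counted from the separated molecules, by 1.7 kcal/mol; both barriers are in electronic energy in the gas phase. Finally, set against B3LYP-D3(BJ)/def2-SVP, PBE0-D3(BJ)/def2-TZVP//B3LYP-D3(BJ)/def2-SVP raises the barrier, counted from the separated molecules, by 2.3 kcal/mol; both barriers are in electronic energy in the gas phase.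

Where does the step lead? The calculated path ends on a reaction energy that comes to -39.1 kcal/mol in electronic energy between the minima at the two ends of the path at ωB97M-V/def2-TZVP//B3LYP-D3(BJ)/def2-SVP in the gas phase. It also carries a reaction energy that comes to -34.0 kcal/mol in electronic energy between the minima at the two ends of the path at B3LYP-D3(BJ)/def2-SVP in the gas phase. The step has a reaction energy that comes to -49.7 kcal/mol in electronic energy between the separate, relaxed molecules of the two sides at ωB97M-V/def2-TZVP//B3LYP-D3(BJ)/def2-SVP in the gas phase.

The blind forecast of -38.0 kcal/mol for the reaction energy in electronic energy between the separate, relaxed molecules of the two sides at ωB97M-V/def2-TZVP//B3LYP-D3(BJ)/def2-SVP in the gas phase lies 11.7 kcal/mol over the calculated value.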